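Mix one azide with one alkene and there are two ways to join them: the same two molecules go into both paths, and what differs is which end of the one meets which end of the other. The azide is `COc1ccc([N:6]=[N+:1]=[N-:4])cc1`. Its three nitrogens run in a chain: N6 carries the methoxyphenyl ring, N1 stands in the middle, and N4 is the terminal nitrogen with nothing else attached. The alkene is `N#C[C:2](C#N)=[CH2:9]`. C2 carries both cyano groups, and C9 is a bare methylene end. Lay the chain across the double bond, and N6 and N4 each bond to one carbon, with a ring of five atoms closing through N1.

That gives two drawings. The substituted carbon at substituted nitrogen path is `COc1ccc([N:6]=[N+:1]=[N-:4])cc1.N#C[C:2](C#N)=[CH2:9]>>COc1ccc([N:6]2[N:1]=[N:4][CH2:9][C:2]2(C#N)C#N)cc1`: N6-C2 forms and N4-C9 forms, and the product `COc1ccc(N2N=NCC2(C#N)C#N)cc1` has the two cyano groups on the carbon bonded to the aryl nitrogen. The substituted carbon at terminal nitrogen path is `COc1ccc([N:6]=[N+:1]=[N-:4])cc1.N#C[C:2](C#N)=[CH2:9]>>COc1ccc([N:6]2[N:1]=[N:4][C:2](C#N)(C#N)[CH2:9]2)cc1`: N6-C9 forms and N4-C2 forms, and the product `COc1ccc([N:6]2[CH2:9][C:2](C#N)(C#N)[N:4]=[N:1]2)cc1` has the two cyano groups on the carbon bonded to N4. In both drawings C2-C9 and N1-N6 each drop to a single bond. Same atoms, same ring size; only the pairing differs.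

A chemist reading those two schemes wants three answers. How far has each new bond come at each transition state? How high is each barrier? And once the barriers stand side by side, what differs between the two transition states?

Take the bonds in hand before any energy, and keep in mind that charges are IAO charges and bond orders are Wiberg bond orders in the IAO basis, at B3LYP-D3(BJ)/def2-SVP. On the drawing with C2 bonded to N6, look at each new bond in turn: N6-C2 has made 22% of its change in bond order at the transition state of the substituted carbon at substituted nitrogen path, and N4-C9 has made 52% of its change in bond order. On the drawing with C9 bonded to N6, the same question goes to N6-C9 and N4-C2: N6-C9 has made 48% of its change in bond order at the transition state of the substituted carbon at terminal nitrogen path, and N4-C2 has made 26% of its change in bond order.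

Now the height of the climb. Unless something else is named, barriers are counted from the separated molecules and given in electronic energy, in the gas phase, at ωB97M-V/def2-TZVP//B3LYP-D3(BJ)/def2-SVP. Going from the substituted carbon at substituted nitrogen path to the substituted carbon at terminal nitrogen path lowers the barrier in electronic energy above the separated molecules at ωB97M-V/def2-TZVP//B3LYP-D3(BJ)/def2-SVP in the gas phase by 2.2 kcal/mol, from 15.9 kcal/mol to 13.7 kcal/mol. At ωB97M-V/def2-TZVP, the substituted carbon at terminal nitrogen path is favoured over the substituted carbon at substituted nitrogen path, of the paths computed. Only part of the levels tried name the same path. One further pair of barriers belongs beside these: the barrier in electronic energy above the separated molecules at B3LYP-D3(BJ)/def2-SVP in the gas phase on the substituted carbon at substituted nitrogen path, 8.5 kcal/mol, and that on the substituted carbon at terminal nitrogen path, 9.4 kcal/mol, are about the same.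

And the products? Both are rings built from the same atoms, and the reaction energy in electronic energy between the separate, relaxed molecules of the two sides at ωB97M-V/def2-TZVP//B3LYP-D3(BJ)/def2-SVP in the gas phase on the substituted carbon at substituted nitrogen path, -20.6 kcal/mol, and that on the substituted carbon at terminal nitrogen path, -20.9 kcal/mol, are about the same.

Then the transition states themselves, one question at a time. Where do they stand on the way from the starting molecules to the ring? The transition state is early in both paths. Which new bond has come further in each? At the transition state of the substituted carbon at substituted nitrogen path, N4-C9 is further along than N6-C2, and at the transition state of the substituted carbon at terminal nitrogen path, N6-C9 is further along than N4-C2.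

Last come the atoms that do the bonding. For the nitrogen that carries the ring, the charge on N6 at the transition state of the substituted carbon at substituted nitrogen path, -0.15 e, and that at the transition state of the substituted carbon at terminal nitrogen path, -0.13 e, are about the same. The two alkene carbons show a charge of -0.10 e on C2 at the transition state of the substituted carbon at substituted nitrogen path and a charge of -0.20 e on C9. On the other transition state the same two atoms show a charge of -0.13 e on C2 at the transition state of the substituted carbon at terminal nitrogen path and a charge of -0.18 e on C9. That leaves the terminal nitrogen: the charge on N4 at the transition state of the substituted carbon at terminal nitrogen path, -0.09 e, is more positive than that at the transition state of the substituted carbon at substituted nitrogen path, -0.14 e.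

Does the charge on N4 at the transition state go along with the barrier here?

In this pair the lower barrier in electronic energy above the separated molecules at ωB97M-V/def2-TZVP//B3LYP-D3(BJ)/def2-SVP in the gas phase goes with the less negative charge on N4 at the transition state.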